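Take the reaction as drawn: `C=C[C:6]#[N+:8][O-:9].C[C@@H](Br)[CH:3]=[O:1]>>C=C[C:6]1=[N:8][O:9][C@H:3]([C@@H](C)Br)[O:1]1`. You start with what sits on and next to the reacting atoms. Partner A is `C=C[C:6]#[N+:8][O-:9]`, which bears C6, N8 and O9, and partner B is `C[C@@H](Br)[CH:3]=[O:1]`, which bears O1 and C3. In partner A, C6 carries a vinyl group and a triple bond to N8, N8 bears a formal plus charge, and O9 bears a formal minus charge. In partner B, C3 is the aldehyde carbon, double-bonded to O1, and its neighbour carries a bromine and a methyl group.

As drawn, from left to right, this step is a 1,3-dipolar cycloaddition of a nitrile oxide to a carbonyl group.

What has to change? Two bonds form, C6-O1 and O9-C3, and they close a ring of five atoms. O1-C3 drops to a single bond, and C6-N8 is drawn triple on the left and double on the right. That leaves you with some open questions. Which new bond has come further at the transition state? Where does that point lie between the two ends? Which partner gives electrons?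

Bond orders are Wiberg bond orders in the IAO basis and charges are IAO charges, at B3LYP-D3(BJ)/def2-SVP. Go to the transition state, where the optimised structure has C6-O1 at 1.96 Å and O9-C3 at 2.13 Å at the transition state. How far has each new bond come? Here the bond order of C6-O1 at the transition state, 0.31, and that of O9-C3, 0.29, are about the same. At the transition state, O9-C3 and C6-O1 are about equally far along, and on average the two forming bonds stand at 30% of their change in bond order at the transition state. The remaining ring bonds show C6-N8 with a bond order of 2.08, O1-C3 with a bond order of 1.57 and N8-O9 with a bond order of 1.32. And the position? The transition state is early. The path has a single stage.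

Now the electrons. Compare the frontier orbitals of your two partners: the gap from the HOMO of partner B to the LUMO of partner A at B3LYP-D3(BJ)/def2-SVP, 5.8 eV, is larger than the gap from the HOMO of partner A to the LUMO of partner B at B3LYP-D3(BJ)/def2-SVP, 5.1 eV. In the charges, partner A has given up 0.08 e of charge at the transition state.

How high is the climb? Energies are given in free energy (low modes after Grimme, 1 atm) at PBE0-D3(BJ)/def2-TZVP//B3LYP-D3(BJ)/def2-SVP in the gas phase, unless something else is named, and a barrier is counted from the complex of the two partners. The calculation gives a barrier of 16.9 kcal/mol in free energy (low modes after Grimme, 1 atm) above the complex of the two partners at PBE0-D3(BJ)/def2-TZVP//B3LYP-D3(BJ)/def2-SVP in the gas phase. And where does the step end? You arrive at a reaction energy in free energy (low modes after Grimme, 1 atm) between the minima at the two ends of the path at PBE0-D3(BJ)/def2-TZVP//B3LYP-D3(BJ)/def2-SVP in the gas phase that comes to -28.4 kcal/mol.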